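`Br[c:9]1o[cH:4][cH:2][cH:7]1.C=C[CH:8]=[O:3]>>C=C[C@H:8]1[C@@:9]2(Br)O[C@H:4]([CH:2]=[CH:7]2)[O:3]1` Which carbon of the aldehyde group or of the furan ring changes its charge toward the negative side by the greatest amount on the way to the transition state? As drawn, a furan with bromine on a carbon next to the ring oxygen meets propenal, an aldehyde joined to a vinyl group. Two bonds form, C9-C8 and C4-O3, and the product is a bicycle with an oxygen bridge. The reacting atoms make up a ring of six atoms at the exo transition state. For the furan and the aldehyde, the reactant end of the path is one complex in which the two partners lie side by side.

In e, and in the order reactant end of the path, transition state, product end, the labelled atoms bear these IAO charges, at B3LYP-D3(BJ)/def2-SVP: C9 0.06, 0.07, 0.14; C7 -0.21, -0.14, -0.15; C2 -0.19, -0.17, -0.16; C4 0.03, 0.19, 0.26; C8 0.25, 0.12, 0.07; O3 -0.39, -0.45, -0.41. The carbonyl carbon of propenal stands between the vinyl group and the carbonyl oxygen, and among the labelled atoms C8 has become more negative by 0.13 e on the way to the transition state, more than any other. The unsubstituted furan carbon next to the ring oxygen is the atom that bonds to the carbonyl oxygen O3, and on the way to the transition state C4 has become more positive by 0.16 e: the largest such shift among the labelled atoms. Of the whole shift in charge on the labelled atoms the larger part lies before the transition state.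

The Wiberg bond orders (IAO basis, at B3LYP-D3(BJ)/def2-SVP) of the bonds that change, again at the reactant end of the path, the transition state and the product end: C9-C8 0.01, 0.50, 0.91; C4-O3 0.01, 0.47, 0.92; C7-C2 1.25, 1.64, 1.90; C9-C7 1.59, 1.19, 0.99; C2-C4 1.64, 1.19, 0.98; C8-O3 1.86, 1.30, 0.94. The synchronicity at the transition state is 0.96: it is counted only over the bonds that form or break (C9-C8 and C4-O3), not over those that only change their order, and 1 would mean that all of them have gone through the same share of their change in bond order. Reactant end of the path, transition state, product end: in that order, the sum of the Wiberg orders of the changing bonds that end at one atom: C8 (C9-C8 and C8-O3): 1.87, 1.80, 1.85, all three within 0.10 of each other; C4 (C4-O3 and C2-C4): 1.65, 1.66, 1.90, the transition state's neither the lowest nor the highest of the three by as much as 0.10. For the addition of the carbonyl group across the furan ring the calculation finds a 26.1 kcal/mol barrier in electronic energy above the separated molecules at ωB97M-V/def2-TZVP//B3LYP-D3(BJ)/def2-SVP in the gas phase.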